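`C[C:9]#[N+:4][O-:6].C[C:3](c1ncco1)=[S:2]`

Two bonds have to be made in this reaction, C9-S2 and O6-C3: `C[C:9]#[N+:4][O-:6].C[C:3](c1ncco1)=[S:2]>>C[C:9]1=[N:4][O:6][C@:3](C)(c2ncco2)[S:2]1`. The step drawn here, read from left to right, is a 1,3-dipolar cycloaddition of a nitrile oxide to a thiocarbonyl group.

I read the left side. C9 carries a methyl group and is drawn with a triple bond to N4. N4 is drawn positive. O6 hangs on N4 and is drawn negative. That gives me a row of three atoms, C9, N4 and O6, with two open ends. Now the other molecule. C3 carries a methyl group and an oxazole ring, and it is drawn with a double bond to S2. That gives me a pair of atoms, C3 and S2.

I match the ends. C9 goes to S2, and O6 goes to C3, so a ring closes. The ring drawn on the right has five atoms. It runs C9, N4, O6, C3, S2 and back to C9.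

Now the bonds already there. Nothing is cut outright. S2-C3 drops to a single bond. C9-N4 is drawn triple on the left and double on the right. N4-O6 is drawn single on both sides. C3 ends with four neighbours: O6, S2, the methyl group and the oxazole ring. C9 ends with three: the methyl group, N4 and S2. The oxazole ring is drawn the same on both sides.

That settles the drawing. I walk the path now, from the reactant end onward, and I need a convention for the energies. What follows is electronic energy at B3LYP-D3(BJ)/def2-SVP in the gas phase wherever nothing else is named, with each barrier counted from the complex of the two partners. I also need one for the bonds. The charges are IAO charges and the bond orders are of Wiberg's kind, in the IAO basis.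

I start with the atom pairs C9 and S2, O6 and C3. 25% into the stretch of the path in which the bonds change, the electronic energy at B3LYP-D3(BJ)/def2-SVP in the gas phase stands at 7.6 kcal/mol above the complex of the two partners; C9-S2 is 2.49 Å long (bond order 0.20), O6-C3 is 2.46 Å long (0.14).

Where does the transition state lie? The transition state comes at 33% of the stretch of the path in which the bonds change.

How high is it? The calculation gives a barrier of 8.1 kcal/mol in electronic energy above the complex of the two partners at B3LYP-D3(BJ)/def2-SVP in the gas phase. Beside it stands a barrier of 9.3 kcal/mol in electronic energy above the complex of the two partners at ωB97M-V/def2-TZVP//B3LYP-D3(BJ)/def2-SVP in the gas phase.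

How far have the bond changes come at that point? Judged by how far the bond changes have come at the transition state, 24% on average (under 40% early, over 60% late), the transition state is early; the per cent of the stretch says where it lies on the way, which is another measure.

Do C9-S2 and O6-C3 change together or one after the other? Along the path O6-C3 lags behind C9-S2. Along the path the bonds change in one stage.

Each new bond gets its own mark on the path. C9-S2 reaches half of its change at 47% of the stretch of the path in which the bonds change. O6-C3 reaches half of its change at 63% of that stretch.

Back to C9-S2 and O6-C3 once more. 97% into the stretch of the path in which the bonds change, the electronic energy at B3LYP-D3(BJ)/def2-SVP in the gas phase stands at 22.3 kcal/mol below the complex of the two partners; C9-S2 is 1.82 Å long (bond order 1.00), O6-C3 is 1.57 Å long (0.83).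

The point at 97% of that stretch is not the path's end: its energy stands 4.4 kcal/mol above the minimum at the product end of the path. The step carries a reaction energy in electronic energy between the minima at the two ends of the path at B3LYP-D3(BJ)/def2-SVP in the gas phase that comes to -26.7 kcal/mol. For steps of this kind the more reliable ωB97M-V/def2-TZVP puts the reaction energy about 10 kcal/mol lower than B3LYP-D3(BJ)/def2-SVP does, which would make it about -37 kcal/mol for this step.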